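Which end of `CS(=O)(=O)[N:9]=[N+:7]=[N-:1]` bonds to the substituted carbon of `CC[C:4](C=O)=[CH2:8]`? Let us put the two molecules on the board and read them slowly. In the azide we have a chain of three nitrogens: N9 carries the methanesulfonyl group, N7 stands in the middle, and N1 is the terminal atom. In the alkene we have a double bond with two unlike ends: C8 is a methylene end, and C4 bears an ethyl group and a formyl group. The two ends of the azide chain, N9 and N1, have to find the two ends of the double bond, and we can draw that in two ways.

Here is one pairing, the substituted carbon at terminal nitrogen path: `CS(=O)(=O)[N:9]=[N+:7]=[N-:1].CC[C:4](C=O)=[CH2:8]>>CC[C@:4]1(C=O)[N:1]=[N:7][N:9](S(C)(=O)=O)[CH2:8]1`. N9-C8 forms, N1-C4 forms, and the sulfonyl-bearing nitrogen ends up on the methylene carbon. Now we swap the partners for the substituted carbon at substituted nitrogen path: `CS(=O)(=O)[N:9]=[N+:7]=[N-:1].CC[C:4](C=O)=[CH2:8]>>CC[C@@:4]1(C=O)[N:9](S(C)(=O)=O)[N:7]=[N:1][CH2:8]1`. This time N9-C4 forms and N1-C8 forms, and the sulfonyl-bearing nitrogen sits on the substituted carbon. In each drawing N9-N7 drops to a single bond, C4-C8 drops to a single bond, and a ring of five atoms closes.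

That leaves us three things to ask. How far has each new bond come at each transition state? How high does each path stand above its starting molecules? And what separates the two paths once we have them side by side?

We start with the shape. In the calculation the reacting atoms of each transition state form a ring of five atoms, and each is s-cis: the carbonyl group on C4 has its oxygen on the same side of its bond to C4 as the double bond C4-C8. A word on our yardstick for the bonds: the bond orders are of Wiberg's kind, in the IAO basis, at B3LYP-D3(BJ)/def2-SVP. Along the pairing we drew at the top, N9-C8 has covered 41% of the way to its product bond order at the transition state of the substituted carbon at terminal nitrogen path, and N1-C4 has covered 29% of the way to its product bond order. Crossing to the other pairing, N9-C4 has covered 28% of the way to its product bond order at the transition state of the substituted carbon at substituted nitrogen path, and N1-C8 has covered 43% of the way to its product bond order.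

We have both saddle points in view, and the board now needs heights. The level is ωB97M-V/def2-TZVP//B3LYP-D3(BJ)/def2-SVP in the gas phase, the energies are given in electronic energy and a barrier is counted from the separated molecules, unless something else is named. With both paths on one scale, the barrier in electronic energy above the separated molecules at ωB97M-V/def2-TZVP//B3LYP-D3(BJ)/def2-SVP in the gas phase on the substituted carbon at substituted nitrogen path, 19.4 kcal/mol, and that on the substituted carbon at terminal nitrogen path, 19.1 kcal/mol, are about the same. Put as a gap, the barrier in electronic energy above the separated molecules at ωB97M-V/def2-TZVP//B3LYP-D3(BJ)/def2-SVP in the gas phase of the substituted carbon at terminal nitrogen path and that of the substituted carbon at substituted nitrogen path lie 0.3 kcal/mol apart, which counts as about the same. For the question we opened with, the substituted carbon at terminal nitrogen path and the substituted carbon at substituted nitrogen path lie too close to name a winner.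

What about the saddle points themselves? Let us set the forming bonds of the two paths beside each other: the two paths are about the same in the mean share of their change in bond order that the two forming bonds have made and the synchronicity, all at the transition state. As for where on the path each saddle point stands, the transition state is early in both paths. What differs is on the drawing: in one transition state N1 pairs with C4 and N9 with C8, in the other N9 pairs with C4 and N1 with C8.

Next we go on to the two rings. `CC[C@@]1(C=O)CN(S(C)(=O)=O)N=N1` has the sulfonyl-bearing nitrogen on the ring's methylene carbon, and `CC[C@]1(C=O)CN=NN1S(C)(=O)=O` has it on the ring carbon with the ethyl and formyl groups. Setting each ring against the starting molecules, the reaction energy in electronic energy between the separate, relaxed molecules of the two sides at ωB97M-V/def2-TZVP//B3LYP-D3(BJ)/def2-SVP in the gas phase on the substituted carbon at substituted nitrogen path, -26.3 kcal/mol, and that on the substituted carbon at terminal nitrogen path, -26.0 kcal/mol, are about the same. We close on the barriers at the geometries' own level: the barrier in electronic energy above the separated molecules at B3LYP-D3(BJ)/def2-SVP in the gas phase on the substituted carbon at substituted nitrogen path, 11.3 kcal/mol, and that on the substituted carbon at terminal nitrogen path, 11.2 kcal/mol, are about the same.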